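`C/[CH:2]=[CH:3]/[CH:1]=[CH2:4].c1coc([CH:7]=[S:6])n1`

Change one group and keep everything else: the group on C7 is oxazol-2-yl in one member and methoxymethyl in the other. The diene in both reactions is `C/[CH:2]=[CH:3]/[CH:1]=[CH2:4]`. Its partner is `c1coc([CH:7]=[S:6])n1` in the oxazol-2-yl member and `COC[CH:7]=[S:6]` in the methoxymethyl member. You can see the whole of the oxazol-2-yl reaction as `C/[CH:2]=[CH:3]/[CH:1]=[CH2:4].c1coc([CH:7]=[S:6])n1>>C[C@@H:2]1[CH:3]=[CH:1][CH2:4][S:6][C@@H:7]1c1ncco1`.

Where does the change sit? Right on a reacting atom. Oxazol-2-yl joins C7 through the carbon of a five-membered ring that stands between the ring's nitrogen and oxygen, and methoxymethyl joins C7 through a methylene carbon that carries the methoxy oxygen. Now read the drawn products, `C[C@@H:2]1[CH:3]=[CH:1][CH2:4][S:6][C@@H:7]1c1ncco1` and `COC[C@@H:7]1[S:6][CH2:4][CH:1]=[CH:3][C@@H:2]1C`. Two bonds form, C2-C7 and C4-S6, and a six-membered ring closes. C7-S6 drops to a single bond. In the diene part, C3-C1 rises to a double bond, while C2-C3 and C1-C4 each drop to a single bond.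

Two questions lie open for you. How high is the barrier with each group? And what happens at each of the two new bonds?

Take the barrier now. The level is ωB97M-V/def2-TZVP//B3LYP-D3(BJ)/def2-SVP in the gas phase, the energies are given in electronic energy and a barrier is counted from the separated molecules, unless something else is named. In the calculation, going from the oxazol-2-yl member to the methoxymethyl member raises the barrier in electronic energy above the separated molecules at ωB97M-V/def2-TZVP//B3LYP-D3(BJ)/def2-SVP in the gas phase by 2.2 kcal/mol, from 6.2 kcal/mol to 8.4 kcal/mol.

Next, look at the two transition states. The reacting atoms form a ring of six atoms at each one, endo in each member. The changed group stands on C7. The bond to ask about next is C2-C7. In the optimised structures, C2-C7 at the transition state of the oxazol-2-yl member, 2.55 Å, is longer than that bond at the transition state of the methoxymethyl member, 2.28 Å. Lengths are one measure, and here is the other: bond orders are Wiberg bond orders in the IAO basis, at B3LYP-D3(BJ)/def2-SVP. How far has this bond come on its way? Computed, the share of its change in bond order that C2-C7 has made at the transition state of the methoxymethyl member, 32%, is larger than that at the transition state of the oxazol-2-yl member, 21%.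

Now move across the ring to the sulfur end, where C4-S6 forms. What do you find there? C4-S6 at the transition state of the methoxymethyl member, 2.55 Å, is longer than that bond at the transition state of the oxazol-2-yl member, 2.21 Å, and the share of its change in bond order that C4-S6 has made at the transition state of the oxazol-2-yl member, 50%, is larger than that at the transition state of the methoxymethyl member, 30%.

Which bond is further along inside each member? Computed, at the transition state of the oxazol-2-yl member, C4-S6 is further along than C2-C7, and at the transition state of the methoxymethyl member, C2-C7 and C4-S6 are about equally far along. Where on the path do these saddle points sit? Along the computed path, the transition state is early in both members.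

And where does the step end? The calculation finds that the reaction energy in electronic energy between the separate, relaxed molecules of the two sides at ωB97M-V/def2-TZVP//B3LYP-D3(BJ)/def2-SVP in the gas phase for the oxazol-2-yl member, -41.6 kcal/mol, and that for the methoxymethyl member, -42.2 kcal/mol, are about the same. A second pair of barriers can go beside the two you have. As computed, the barrier in electronic energy above the separated molecules at B3LYP-D3(BJ)/def2-SVP in the gas phase for the methoxymethyl member, 1.8 kcal/mol, is higher than that for the oxazol-2-yl member, 0.3 kcal/mol.

Does the C4-S6 distance at the transition state go along with the barrier in this pair?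

In this pair the lower barrier in electronic energy above the separated molecules at ωB97M-V/def2-TZVP//B3LYP-D3(BJ)/def2-SVP in the gas phase goes with the shorter C4-S6 distance at the transition state.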